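Let us begin with the drawing, and with what sits on the reacting atoms: `[BH3-:5][NH3+:3].N#Cc1cccc([C:6](C(F)F)=[O:4])c1>>[BH2:5][NH2:3].N#Cc1cccc([C@H:6](C(F)F)[OH:4])c1`. As drawn, from left to right, this step is a transfer of two hydrogens from an amine borane to a carbonyl group.

What do you see on the left? In the amine borane, N3 and B5 are bonded to each other and each carries three hydrogens; the two that matter to you are H3 on N3 and H5 on B5. N3 bears a formal plus charge and B5 a formal minus charge. The other molecule is a ketone. Its carbonyl carbon C6 carries a difluoromethyl group and a benzene ring, and that ring has a cyano group meta to the position bearing C6.

Which bonds change? H3 passes from N3 to O4: the H3-N3 bond breaks and the H3-O4 bond forms. H5 passes from B5 to C6: the B5-H5 bond breaks and the H5-C6 bond forms. C6-O4 drops to a single bond.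

And what do you find on the right? O4 is now a hydroxyl oxygen. C6 bears four different groups, namely the former H5, the hydroxyl group, the difluoromethyl group and the ring, and the drawing gives it one configuration. In the other product, B5 and N3 carry two hydrogens each and neither bears a formal charge.

Nothing was optimised in a solvent model: the gas-phase geometries are kept, and the energy in such a model is computed on them as they are; all barriers rest on electronic energies from B3LYP-D3(BJ)/def2-SVP; each barrier stands above the separated molecules. For this step the calculation gives a barrier of 4.0 kcal/mol in a conductor-like polarizable continuum model of acetonitrile and of 5.4 kcal/mol in the SMD (solvation model based on density) continuum model of acetonitrile: the change of model shifts the barrier by +1.4 kcal/mol. Across the 292 steps counted in this class, the median of the shifts is +1.4 kcal/mol, and +1.1 kcal/mol to +1.6 kcal/mol is the span of eight in ten; this step, itself counted, lies within that span. Where a further step of this class comes in, add 1.4 kcal/mol to the value in the conductor-like model of acetonitrile, and the result estimates that step's barrier in the SMD model of acetonitrile, the margin being 0.3 kcal/mol, the span's greatest distance from the median; that margin is on the change of model alone. For the step at hand, 4.0 kcal/mol plus 1.4 kcal/mol gives 5.4 kcal/mol, the very value computed in the SMD model of acetonitrile, to the tenth; had nothing been added, 1.4 kcal/mol would lie between the two.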